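In the step `C#C[C:4]#[C:1][C@@H:7]1[O:3][CH2:9]1>>C#C[C:4]1=[C:1]=[CH:7][O:3][CH2:9]1`, an oxirane ring bears a chain of two conjugated triple bonds at its ring carbon C7. The steps of its class are taken from two public data sets and computed anew: those in which the same pattern of bonds between the same elements forms, breaks and changes in order. The three-membered ring of the reactant `C#C[C:4]#[C:1][C@H:7]1[CH2:9][O:3]1` consists of O3, C7 and C9. C9 is a methylene carbon with two hydrogens and carries no substituent. C7 is a stereocentre, bonded to O3, C9, one hydrogen and the alkyne carbon C1. C1 is triply bonded to C4, and C4 carries a terminal ethynyl group, which completes the chain. The atoms C4 and C9 are unbonded in the reactant, and C1 and C7 lie between them along the carbon skeleton. The molecule is neutral, and the product is an isomer of it. Two sigma-framework changes connect the two structures. The C7-C9 bond breaks, which opens the three-membered ring at its carbon-carbon edge, while O3 stays bonded to both C7 and C9. The new bond C4-C9 forms at the alkyne carbon that bears the ethynyl group. The C4-C1 triple bond drops to a double bond, and the C1-C7 single bond rises to a double bond. The product `C#C[C:4]1=[C:1]=[CH:7][O:3][CH2:9]1` has a new five-membered ring made up of C4, C1, C7, O3 and C9, and C4, C1 and C7 form an allene unit inside that ring. C4 now bears the ethynyl group and C9. C7 has lost its stereocentre and bears one hydrogen and O3. C9 is a methylene carbon between O3 and C4. Electronic energies in the gas phase, barriers from the minimum at the reactant end of the path; both levels on geometries from B3LYP-D3(BJ)/def2-SVP. The barrier of this step: 78.9 kcal/mol at M06-2X/def2-TZVP; 77.9 kcal/mol at ωB97M-V/def2-TZVP; the move, -1.0 kcal/mol. Its class, 32 steps computed alike, has a median of +1.2 kcal/mol for that change, with eight of ten from -1.4 kcal/mol to +1.7 kcal/mol: this step lies inside that span. A next step of this class computed alike: its barrier at M06-2X/def2-TZVP plus the class's median, give or take 2.6 kcal/mol, is what to expect at ωB97M-V/def2-TZVP: it held in eight of ten or more of these steps. This step's own sum, 80.1 kcal/mol, misses its barrier at ωB97M-V/def2-TZVP by 2.2 kcal/mol: within the allowance; with nothing added the two barriers lie 1.0 kcal/mol apart; this step is itself among the 32 steps counted.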